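On the drawing, `CO[C@@:7]12[CH:6]=[CH:4][C@@H:10]([C:1](=O)[O:11]1)[CH:8]=[C:3]2C(C)=O>>CO[c:7]1[cH:6][cH:4][cH:10][cH:8][c:3]1C(C)=O.O=[C:1]=[O:11]`, a methoxy group sits on C7, an acetyl group sits on its neighbour C3, an alkene carbon, and C10 carries a hydrogen and the lactone carbonyl carbon C1. As drawn, from left to right, this step is a retro-Diels-Alder loss of carbon dioxide from the bicyclic adduct of a 2-pyrone and an alkyne. The reactant, `CO[C@:7]12[CH:6]=[CH:4][C@H:10]([CH:8]=[C:3]1C(C)=O)[C:1](=O)[O:11]2`, is a bicyclic compound with C7 and C10 as its bridgeheads. Three bridges join them: the double bond C4-C6, the double bond C8-C3, and the lactone link O11-C1, in which C1 also carries a carbonyl oxygen. C7 holds two oxygens in the reactant, the methoxy oxygen and O11; in the product it holds one. Two molecules stand on the right. `CO[c:7]1[cH:6][cH:4][cH:10][cH:8][c:3]1C(C)=O` has the benzene ring made of C3, C4, C6, C7, C8 and C10, and `O=[C:1]=[O:11]` is carbon dioxide, made of C1, O11 and the lactone carbonyl oxygen. Two bonds are gone on the product side: C10-C1 and C7-O11. No new bond joins atoms that were apart on the left. O11-C1 rises to a double bond. C10-C4, C10-C8, C6-C7 and C7-C3, single on the left, and C4-C6 and C8-C3, double on the left, are ring bonds of the benzene on the right. All energies are electronic energies in the gas phase; the geometries come from B3LYP-D3(BJ)/def2-SVP and stay the same at both levels; each reaction energy is taken between the separate, relaxed molecules of the two sides. The reaction energy of this step is -53.3 kcal/mol at B3LYP/def2-SVP, -47.5 kcal/mol at B3LYP-D3(BJ)/def2-SVP: a shift of +5.8 kcal/mol. Within the class, over 367 counted steps, the median shift is +5.7 kcal/mol and eight of ten fall between +5.4 kcal/mol and +6.4 kcal/mol; this step is among those counted and lies inside that span. Given a further step of the class, the class's rule gives its reaction energy at B3LYP-D3(BJ)/def2-SVP as the one at B3LYP/def2-SVP plus 5.7 kcal/mol, usually to within 0.7 kcal/mol, that span's farthest reach from its median; it is the shift's spread that the margin measures: how near either level comes to the true value is another matter. For this step the rule yields -53.3 kcal/mol plus 5.7 kcal/mol, that is -47.6 kcal/mol, against -47.5 kcal/mol at B3LYP-D3(BJ)/def2-SVP, a gap of 0.1 kcal/mol, inside the margin.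

How often such an estimate holds was counted on some computed cases of the class; for further cases it may hold less often.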